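Both paths start from the same two molecules, the diazo compound `CC[CH:5]=[N+:9]=[N-:1]` and the alkyne `c1ccc([C:2]#[CH:6])nc1`, and both end in a ring of five atoms. In the diazo compound, C5 carries the ethyl group and a hydrogen, and N9 stands between C5 and the terminal nitrogen N1. In the alkyne, C2 carries the pyridine ring and C6 carries a hydrogen. Each path joins the two ends of the diazo unit, C5 and N1, to the two carbons of the triple bond. In either product C5-N9 drops to a single bond, and C2-C6, triple in the alkyne, is drawn as a double bond.

The fork lies in which end meets which carbon. The name of each path refers to C2, the substituted carbon of the alkyne, and to the kind of atom that it meets: carbon C5 or nitrogen N1. The substituted carbon at carbon path is drawn as `CC[CH:5]=[N+:9]=[N-:1].c1ccc([C:2]#[CH:6])nc1>>CC[C@H:5]1[N:9]=[N:1][CH:6]=[C:2]1c1ccccn1`. Here C5-C2 and N1-C6 form, and the product is `CC[C@H:5]1[N:9]=[N:1][CH:6]=[C:2]1c1ccccn1`, whose ring runs C5, N9, N1, C6, C2 and back to C5. The substituted carbon at nitrogen path is drawn as `CC[CH:5]=[N+:9]=[N-:1].c1ccc([C:2]#[CH:6])nc1>>CC[C@H:5]1[N:9]=[N:1][C:2](c2ccccn2)=[CH:6]1`. Here C5-C6 and N1-C2 form, and the product is `CC[C@@H:5]1[CH:6]=[C:2](c2ccccn2)[N:1]=[N:9]1`, whose ring runs C5, N9, N1, C2, C6 and back to C5. The discussion below is confined to these two computed paths.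

Several questions stand open. How far have the new bonds come at each transition state? How high is each barrier? How do the two ring products compare in energy? And how evenly do the two new bonds form on each path?

In both transition states the reacting atoms form a ring of five atoms. To follow the new bonds into these structures, note that the bond orders are of Wiberg's kind, in the IAO basis, at B3LYP-D3(BJ)/def2-SVP. Take the pairing of C5 with C2 and of N1 with C6: C5-C2 stands at 28% of its change in bond order at the transition state of the substituted carbon at carbon path, and N1-C6 stands at 21% of its change in bond order. For this pairing, the two forming bonds have made 24% of their change in bond order on average. The other pairing joins C5 with C6 and N1 with C2: C5-C6 stands at 32% of its change in bond order at the transition state of the substituted carbon at nitrogen path, and N1-C2 stands at 16% of its change in bond order. For this pairing, the two forming bonds have made 24% of their change in bond order on average.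

How high are the two barriers? Unless the sentence names something else, read every energy as electronic energy at ωB97M-V/def2-TZVP on geometries from B3LYP-D3(BJ)/def2-SVP in the gas phase and every barrier as measured from the separated molecules. In the calculation, going from the substituted carbon at carbon path to the substituted carbon at nitrogen path raises the barrier in electronic energy above the separated molecules at ωB97M-V/def2-TZVP//B3LYP-D3(BJ)/def2-SVP in the gas phase by 1.4 kcal/mol, from 10.5 kcal/mol to 11.9 kcal/mol. The computed comparison comes to this: the substituted carbon at carbon path is favoured over the substituted carbon at nitrogen path, of the paths computed.

The ring products are the next thing to compare, and for them the reaction energy in electronic energy between the separate, relaxed molecules of the two sides at ωB97M-V/def2-TZVP//B3LYP-D3(BJ)/def2-SVP in the gas phase on the substituted carbon at carbon path, -62.8 kcal/mol, and that on the substituted carbon at nitrogen path, -63.5 kcal/mol, are about the same.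

What sets the two transition states apart? One question is how far each has come as a whole, and here the mean share of their change in bond order that the two forming bonds have made at the transition state of the substituted carbon at carbon path, 24%, and that at the transition state of the substituted carbon at nitrogen path, 24%, are about the same. Where do they stand along the reaction coordinate? In the calculation, the transition state is early in both paths. How evenly are the two new bonds being made? On this question, the synchronicity at the transition state of the substituted carbon at nitrogen path, 0.65, is smaller than that at the transition state of the substituted carbon at carbon path, 0.86. Which new bond has come further on the second path named above? The optimised structure answers directly: at the transition state of the substituted carbon at nitrogen path, N1-C2 is less advanced than C5-C6.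

A second pair of barriers comes from the geometry calculations themselves, and there the barrier in electronic energy above the separated molecules at B3LYP-D3(BJ)/def2-SVP in the gas phase on the substituted carbon at carbon path, 6.6 kcal/mol, is lower than that on the substituted carbon at nitrogen path, 7.7 kcal/mol.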